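Reactant end of the path, every bond still as drawn on the left of this: `COC[C:6](CCC/[CH:7]=[CH:8]/[CH:3]=[CH2:5])=[CH2:2]>>COC[C@@:6]12CCC[C@@H:7]1[CH:8]=[CH:3][CH2:5][CH2:2]2`. The step drawn here, read from left to right, is an intramolecular Diels-Alder reaction.

Reading the left side: it is one open chain. C7, C8, C3 and C5 form a run of four carbons, with double bonds at C8-C7 and C5-C3, and C5 is a terminal methylene carbon. C6 carries a double bond to C2, another terminal methylene carbon, and it also bears the methoxymethyl group. Three methylene groups link C6 to C7.

Two bonds form, C5-C2 and C7-C6. C5-C2 joins the two methylene carbons. C7-C6 joins the carbons at either end of the tether, so it closes the ring that holds the tether. C3-C8 rises to a double bond. C5-C3 drops to a single bond, and so do C8-C7 and C2-C6.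

The right side holds a six-membered ring and a five-membered ring sharing one bond, and its one double bond lies in the six-membered ring. Going round that ring, the atoms are C2, C5, C3, C8, C7 and C6. The three methylene groups, C6 and C7 make up the other ring. The methoxymethyl group ends up on C6, a fusion carbon.

Now for the numbers. Note that what follows is electronic energy at B3LYP-D3(BJ)/def2-SVP in the gas phase, with each barrier counted from the minimum at the reactant end of the path, wherever nothing else is named. Also, bond orders are Wiberg bond orders in the IAO basis.

The pairs to watch along the path are C5 with C2 and C7 with C6. Once 26% of the stretch of the path in which the bonds change lies behind, the electronic energy at B3LYP-D3(BJ)/def2-SVP in the gas phase has come to 16.4 kcal/mol above the minimum at the reactant end of the path; C5-C2 measures 2.39 Å (bond order 0.17), C7-C6 measures 2.51 Å (0.12).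

How high is the climb? The calculation gives a barrier of 20.0 kcal/mol at B3LYP-D3(BJ)/def2-SVP in the gas phase, in electronic energy, above the minimum at the reactant end of the path. Beside it stands a barrier of 24.6 kcal/mol at ωB97M-V/def2-TZVP//B3LYP-D3(BJ)/def2-SVP in the gas phase, in electronic energy, above the minimum at the reactant end of the path.

Where does the transition state lie? 44% of the stretch of the path in which the bonds change lies before the transition state.

And is it early or late? Early or late is judged here by the bond orders: on average the two forming bonds have come 36% of their way at the transition state (early under 40%, late over 60%), which makes it early; the place on the way, in per cent of the stretch, is a second measure. The path runs in one stage. At the saddle point the ring fusion is cis.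

Next point on the path, same atoms: C5 with C2, C7 with C6. Once 96% of the stretch of the path in which the bonds change lies behind, the electronic energy at B3LYP-D3(BJ)/def2-SVP in the gas phase has come to 19.5 kcal/mol below the minimum at the reactant end of the path; C5-C2 measures 1.61 Å (bond order 0.97), C7-C6 measures 1.80 Å (0.87). At 96% of that stretch the path is not yet at its end: the energy there lies 17.0 kcal/mol above the minimum at the product end of the path. The computed step has a -36.5 kcal/mol reaction energy at B3LYP-D3(BJ)/def2-SVP in the gas phase, in electronic energy, between the minima at the two ends of the path.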